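`OC[C:5]([CH2:1][O:4][CH:8]=[CH2:6])=[CH2:2]>>OC[C:5](=[CH2:1])[CH2:2][CH2:6][CH:8]=[O:4]`

`COc1cccc([C:5]([CH2:1][O:4][CH:8]=[CH2:6])=[CH2:2])c1>>COc1cccc([C:5](=[CH2:1])[CH2:2][CH2:6][CH:8]=[O:4])c1`

One class holds both reactions shown: taken from left to right as drawn, either one is a Claisen-type [3,3]-sigmatropic rearrangement of an allyl vinyl or allyl aryl ether, sulfide or amine.

The hydroxymethyl member and the 3-methoxyphenyl member share one reacting skeleton. On the left-hand side of each stands an ether: O4 links the methylene carbon C1 to a vinyl unit, in which C8 is bonded to O4 and C6 is the methylene end. C1 is bonded to C5, and C5 carries the terminal methylene carbon C2 through a double bond. On the right-hand side of each stands an aldehyde with O4 on C8, whose chain runs from C8 through C6 and C2 to C5. The right-hand side has the new carbon-carbon single bond C6-C2, and O4-C1 is lost. C8-O4 and C1-C5 each rise to a double bond; C6-C8 and C5-C2 each drop to a single bond. The one group changed from member to member is the substituent on C5. On both sides of each reaction it sits on C5 itself, one of the atoms whose bonds change. The hydroxymethyl group is attached through its methylene carbon, which bears the hydroxyl group; the 3-methoxyphenyl group is attached through a ring carbon, with the methoxy group meta to it.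

Both reaction energies are defined alike: the difference between the reactant and the product, each at its lowest located minimum, with the left-hand side subtracted; two reaction energies within 1.0 kcal/mol of each other are too close to call; otherwise the more negative one is named as the lower; reactants and products keep the structures optimised at B3LYP-D3(BJ)/def2-SVP, at whichever level their energy is computed; only the level changes; the reaction energies stay electronic and in the gas phase. At B3LYP-D3(BJ)/def2-SVP the hydroxymethyl member shows a reaction energy of -20.1 kcal/mol, the 3-methoxyphenyl member one of -18.8 kcal/mol; the hydroxymethyl member's reaction energy is the lower of the two, by 1.3 kcal/mol. The reaction energies at ωB97M-V/def2-TZVP are -19.1 kcal/mol (the hydroxymethyl member) and -18.8 kcal/mol (the 3-methoxyphenyl member); the two differ by 0.3 kcal/mol: too close to call. Subtracting the hydroxymethyl member's reaction energy from the 3-methoxyphenyl member's gives the energy of a formal exchange: the 3-methoxyphenyl member's reaction forwards, the hydroxymethyl member's backwards. Between B3LYP-D3(BJ)/def2-SVP and ωB97M-V/def2-TZVP the shifts in reaction energy are +1.0 kcal/mol for the hydroxymethyl member, 0.0 kcal/mol for the 3-methoxyphenyl member; the difference was +1.3 kcal/mol and becomes +0.3 kcal/mol: a change of 1.0 kcal/mol. The count for this class covers 1,459 pairs built from 1,490 reactions: a reaction energy shifts by 1.1 kcal/mol in the median, a difference by 0.7 kcal/mol (sizes only); eight in ten differences change by 1.5 kcal/mol at most; of 1,071 pairs with a lower member at B3LYP-D3(BJ)/def2-SVP, that member is still the lower at ωB97M-V/def2-TZVP in 929, the other one in 1, and the call is too close in 141; this pair is part of that count. For one more pair from the class, carry the difference at B3LYP-D3(BJ)/def2-SVP over unchanged; eight times out of ten the difference at ωB97M-V/def2-TZVP lies within 1.5 kcal/mol of that; in 929 of the 1,071 ranked pairs the lower member stays the same; single reaction energies are shifted more, but less than twice as much: 1.1 kcal/mol against 0.7 kcal/mol in the median; what is measured is the change of level, not the error of either level. For this pair the rule is off by 1.0 kcal/mol, a miss within the 1.5 kcal/mol that covers eight pairs in ten; the ranking that can be given at B3LYP-D3(BJ)/def2-SVP, with the hydroxymethyl member lower, is too close to call at ωB97M-V/def2-TZVP.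

How often such an estimate holds was counted on some computed cases of the class; for further cases it may hold less often.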